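What happens when these two molecules react, how far has each bond come at the top of the climb, and where does the step end?

Begin with the groups on the reacting atoms as drawn: `COC(=O)[CH:2]=[N+:4]=[N-:7].CCCC[C:8]#[CH:9]>>CCCC[C:8]1=[CH:9][N:7]=[N:4][C@@H:2]1C(=O)OC`. On the left, C2 carries the ester group and one hydrogen. It is bonded to N4, and N4 is bonded to the terminal N7. In the other molecule, C8 carries the butyl chain and C9 carries one hydrogen, with the triple bond between them. Partner A is `COC(=O)[CH:2]=[N+:4]=[N-:7]`, which bears C2, N4 and N7, and partner B is `[CH:9]#[C:8]CCCC`, which bears C8 and C9. The step drawn here, read from left to right, is a 1,3-dipolar cycloaddition of a diazo compound to an alkyne.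

Now compare the two sides of the drawing. In the product C2 is joined to C8 and N7 is joined to C9, so a ring of five atoms closes through C2, N4, N7, C9 and C8. Two bonds form, C2-C8 and N7-C9. C2-N4 drops to a single bond, and C8-C9 goes from a triple to a double bond.

What would one expect before any calculation? The forecaster reasoned that the ester group would lower the empty orbital of partner A. It reasoned that the filled orbital of partner B would meet that empty orbital. The forecaster expected the filled orbital to be largest on C9 and the empty orbital to be largest on N7. From that pairing, N7-C9 should be the shorter and more developed contact at the transition state, and C2-C8 should trail it. The forecaster reasoned that the linear triple bond would have to bend, and that the butyl group would add to the cost at C8. The forecaster judged that the two partners would still suit each other, which should ease the climb.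

Now the transition state itself. The path runs in one stage, and the saddle point has a single imaginary frequency of 482i cm-1. The optimised structure has lengths of 2.28 Å for C2-C8 and 2.18 Å for N7-C9 at the transition state. Taking these contacts in turn, the forecast of 2.40 Å for C2-C8 turned out 0.12 Å too long, which counts as a hit. The forecast of 2.25 Å for N7-C9 turned out 0.07 Å too long, which counts as a hit.

How far has each bond come? The bond orders are of Wiberg's kind, in the IAO basis and the charges are IAO charges, at B3LYP-D3(BJ)/def2-SVP. The bond order of C2-C8 at the transition state, 0.29, and that of N7-C9, 0.32, are about the same. C2-C8 has made 29% of its change in bond order at the transition state, and N7-C9 has made 29% of its change in bond order. The two forming bonds show a synchronicity of 0.99 at the transition state. The blind forecast that N7-C9 would be further along than C2-C8 at the transition state does not hold: C2-C8 and N7-C9 are about equally far along at the transition state.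

And the bonds present from the start? The calculation places them at a C2-N4 bond order of 1.25 at the transition state, a C8-C9 bond order of 2.51 and an N4-N7 bond order of 2.29. The saddle point is early.

That leaves the energy. Energies are given in electronic energy at ωB97M-V/def2-TZVP//B3LYP-D3(BJ)/def2-SVP in the gas phase and a barrier is counted from the separated molecules, unless something else is named. The step has a barrier that comes to 19.9 kcal/mol above the separated molecules, in electronic energy at ωB97M-V/def2-TZVP//B3LYP-D3(BJ)/def2-SVP in the gas phase. The blind forecast of 18.0 kcal/mol for the barrier in electronic energy above the separated molecules at ωB97M-V/def2-TZVP//B3LYP-D3(BJ)/def2-SVP in the gas phase turned out 1.9 kcal/mol too low, which counts as a hit. The step closes with a -48.3 kcal/mol reaction energy between the separate, relaxed molecules of the two sides, in electronic energy at ωB97M-V/def2-TZVP//B3LYP-D3(BJ)/def2-SVP in the gas phase.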